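`COC(=O)[C:8]1=[CH:11][C@H:4]2[O:5][C:1](=O)[C@@H:2]1[C:10](C)=[C:6]2OC`

Two bonds have to break in this step, C2-C1 and C4-O5, and both can be found in `COC(=O)[C:8]1=[CH:11][C@H:4]2[O:5][C:1](=O)[C@@H:2]1[C:10](C)=[C:6]2OC>>COC(=O)[c:8]1[cH:11][cH:4][c:6](OC)[c:10](C)[cH:2]1.O=[C:1]=[O:5]`. The step drawn here, read from left to right, is a retro-Diels-Alder loss of carbon dioxide from the bicyclic adduct of a 2-pyrone and an alkyne. The left side is one molecule, a six-membered carbon ring made of C2, C8, C11, C4, C6 and C10, with a lactone bridge of C1 and O5 spanning C2 and C4. The right side holds two molecules. One is a substituted methyl benzoate, whose benzene ring is built from those six carbons. The other is carbon dioxide, made of C1, O5 and the carbonyl oxygen that C1 carries in the lactone. C2-C1 breaks at one bridgehead and C4-O5 breaks at the other. The product side has no bond between atoms that were unconnected on the left. O5-C1, a single bond in the lactone, rises to a double bond in carbon dioxide. The ring bonds C2-C8, C2-C10, C11-C4 and C4-C6 are drawn single on the left and gain double-bond character in the benzene ring. C8-C11 and C10-C6, the two double bonds of the left side, become bonds of that ring as well. The ester group sits on C8, the methyl group on C10 and the methoxy group on C6. Each of the bridgehead atoms C2 and C4 carries one hydrogen and is a stereocentre on the left; on the right each is a flat ring carbon with its hydrogen still attached. Each reaction energy is the difference between the separate, relaxed molecules of the two sides: what the product side has, less what the reactant side has; the geometries, the harmonic frequencies and the energies all come from one level, B3LYP-D3(BJ)/def2-SVP in the gas phase; the class is one in which one molecule becomes two; free energies are for ideal gases at 298.15 K, each species at 1 atm. This step has an electronic reaction energy of -51.2 kcal/mol; in free energy it stands at -63.8 kcal/mol: a correction of -12.6 kcal/mol. -11.4 kcal/mol is the entropy term by itself: splitting one molecule into two trades vibration for translation and rotation; the rest of the correction, -1.2 kcal/mol, is zero-point energy and thermal enthalpy. Over all 8,144 computed steps in which one molecule becomes two, whatever their class, none larger than 24 non-hydrogen atoms, the median of the corrections is -15.1 kcal/mol and four in five fall between -17.1 kcal/mol and -13.3 kcal/mol; where no class is known, take 15.1 kcal/mol off the electronic reaction energy and keep a margin of 2.0 kcal/mol. The margin is too narrow for some kinds of splitting, though, which take off about 18 kcal/mol. Narrowed to this class (367 counted steps) the median correction is -13.5 kcal/mol and four in five fall between -14.4 kcal/mol and -12.9 kcal/mol; the step told here stands over that range. The class's rule gives a further step's reaction energy in free energy as its electronic reaction energy less 13.5 kcal/mol, give or take 0.9 kcal/mol, as far as that range reaches from the median; what the margin covers is the correction's spread, not the error of a reaction energy. For this step the coarser estimate is -66.3 kcal/mol, the computed value -63.8 kcal/mol: 2.5 kcal/mol away, outside the coarser rule's margin of 2.0 kcal/mol. With the class's median instead, -51.2 kcal/mol less 13.5 kcal/mol makes -64.7 kcal/mol, 0.9 kcal/mol away from the computed -63.8 kcal/mol, inside the class's margin of 0.9 kcal/mol; of the two the class's rule lands nearer; since the class's margin is the longer side of the class's range, a step beyond the end nearer the median can still lie inside that margin.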